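`CC(=O)[CH2:2][C@H:8](c1ccccc1)[O:7][C:5](C)=[O:3]`

Let us look at what is drawn. C2 carries H2 and sits next to a ketone carbonyl, while C8 carries a phenyl ring and the ester oxygen O7, and O7 leads on to C5, which bears a methyl group and the carbonyl oxygen O3. On the board we have `CC(=O)[CH2:2][C@H:8](c1ccccc1)[O:7][C:5](C)=[O:3]>>CC(=O)/[CH:2]=[CH:8]/c1ccccc1.C[C:5](=[O:7])[OH:3]`.

The step drawn here, read from left to right, is an ester pyrolysis (syn elimination of an acid from a carboxylic or carbonic ester).

Reading across the arrow, H2-C2 breaks, C8-O7 breaks and H2-O3 forms. C2-C8 rises to a double bond, O7-C5 rises to a double bond and C5-O3 drops to a single bond. At the transition state the reacting atoms form a ring of six atoms.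

How high should this climb be? The forecaster reasoned that H2 would be unusually loose next to the ketone carbonyl, and that the negative character on C2 would be shared with the ketone oxygen. It reasoned that the phenyl ring on C8 would spread the partial positive charge building there. One would expect from this a barrier below that of a plain alkyl ester. The forecaster judged that the s-cis path would pay a small penalty. The forecaster expected the step to be uphill in electronic energy. It reasoned that conjugation of the new double bond with the ketone and the phenyl ring would only partly pay for the bonds traded.

Now we fix our ground: energies are given in electronic energy at ωB97M-V/def2-TZVP//B3LYP-D3(BJ)/def2-SVP in the gas phase, unless something else is named, and a barrier is counted from the reactant at its lowest located minimum. For this step the calculation finds a barrier of 40.4 kcal/mol in electronic energy above the reactant at its lowest located minimum at ωB97M-V/def2-TZVP//B3LYP-D3(BJ)/def2-SVP in the gas phase. The blind forecast of 37.0 kcal/mol for the barrier in electronic energy above the reactant at its lowest located minimum at ωB97M-V/def2-TZVP//B3LYP-D3(BJ)/def2-SVP in the gas phase lies 3.4 kcal/mol under the calculated value.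

Let us walk along the kinds of energy. Next on our ladder stands a barrier of 35.9 kcal/mol in electronic energy with zero-point energy above the reactant at its lowest located minimum at ωB97M-V/def2-TZVP//B3LYP-D3(BJ)/def2-SVP in the gas phase. Enthalpy brings us to a barrier of 36.1 kcal/mol in enthalpy above the reactant at its lowest located minimum at ωB97M-V/def2-TZVP//B3LYP-D3(BJ)/def2-SVP in the gas phase. Free energy gives us a barrier of 34.6 kcal/mol in free energy (harmonic, 1 atm) above the reactant at its lowest located minimum at ωB97M-V/def2-TZVP//B3LYP-D3(BJ)/def2-SVP in the gas phase.

The treatment of low modes after Grimme gives each vibration an entropy between that of a harmonic oscillator and that of a free rotor, closer to the rotor the softer the vibration, while zero-point energy and enthalpy stay harmonic. With it we write down a barrier of 35.2 kcal/mol in free energy (low modes after Grimme, 1 atm) above the reactant at its lowest located minimum at ωB97M-V/def2-TZVP//B3LYP-D3(BJ)/def2-SVP in the gas phase. The other standard state gives us a barrier of 34.6 kcal/mol in free energy (harmonic, 1 M) above the reactant at its lowest located minimum at ωB97M-V/def2-TZVP//B3LYP-D3(BJ)/def2-SVP in the gas phase. Beside that we put a barrier of 35.2 kcal/mol in free energy (low modes after Grimme, 1 M) above the reactant at its lowest located minimum at ωB97M-V/def2-TZVP//B3LYP-D3(BJ)/def2-SVP in the gas phase.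

Turning to the level of theory, with the saddle point and the minima on both sides kept as optimised at B3LYP-D3(BJ)/def2-SVP, the barrier in electronic energy above the reactant at its lowest located minimum in the gas phase comes to 35.4 kcal/mol at B3LYP-D3(BJ)/def2-SVP, 37.7 kcal/mol at B3LYP-D3(BJ)/6-31G(d), 35.7 kcal/mol at PBE0-D3(BJ)/def2-TZVP, 39.7 kcal/mol at ωB97X-D/def2-TZVP and 40.4 kcal/mol at ωB97M-V/def2-TZVP. Taking each against the geometry's own level, in electronic energy in the gas phase, the change from B3LYP-D3(BJ)/def2-SVP to B3LYP-D3(BJ)/6-31G(d)//B3LYP-D3(BJ)/def2-SVP raises the barrier, counted from the reactant at its lowest located minimum, by 2.3 kcal/mol. In the same comparison, in electronic energy in the gas phase, the change from B3LYP-D3(BJ)/def2-SVP to PBE0-D3(BJ)/def2-TZVP//B3LYP-D3(BJ)/def2-SVP moves the barrier, counted from the reactant at its lowest located minimum, by 0.3 kcal/mol, which counts as about the same. Finally, in electronic energy in the gas phase, the change from B3LYP-D3(BJ)/def2-SVP to ωB97X-D/def2-TZVP//B3LYP-D3(BJ)/def2-SVP raises the barrier, counted from the reactant at its lowest located minimum, by 4.3 kcal/mol.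

Where does the step lead? The path ends with a reaction energy of 4.9 kcal/mol in electronic energy between the minima at the two ends of the path at ωB97M-V/def2-TZVP//B3LYP-D3(BJ)/def2-SVP in the gas phase. Beside it we note a reaction energy of 1.9 kcal/mol in electronic energy between the minima at the two ends of the path at B3LYP-D3(BJ)/def2-SVP in the gas phase. Then we have a reaction energy of 13.7 kcal/mol in electronic energy between the separate, relaxed molecules of the two sides at ωB97M-V/def2-TZVP//B3LYP-D3(BJ)/def2-SVP in the gas phase. The blind forecast of 8.0 kcal/mol for the reaction energy in electronic energy between the separate, relaxed molecules of the two sides at ωB97M-V/def2-TZVP//B3LYP-D3(BJ)/def2-SVP in the gas phase lies 5.7 kcal/mol under the calculated value.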